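Student: How high is the barrier for `[O:8]=[C:2](C)[O:3][C@H:5]1[C@@H](O[C@H](CN(C)C/C=C\CNC(=O)OCC)[C@@H:9]1O)n1c(C)nc2c1ncnc2N>>[C:9]1(=[CH:5][C@H](n2c3c(nc2C)c(ncn3)N)O[C@@H]1CN(C/C=C\CNC(=O)OCC)C)O.[O:3]=[C:2]([OH:8])C`, and where does H9 sit at the transition state?

Tutor: Seeing only the structures, the forecaster thought that the carbonyl oxygen O8 would reach back and take H9 from C9 as the C5-O3 bond ionised. Read left to right, the step is a loss of acetic acid from an acetate.

Read the drawing with me before we go on. The reactant has a five-membered ring with one oxygen in it. In that ring, C5 carries the acetate through O3, and O8 is the carbonyl oxygen on C2. C9 is the ring neighbour of C5, and it carries H9 and a hydroxyl group. Across the arrow, O8-H9 forms, C5-O3 breaks and C9-H9 breaks. O3-C2 becomes a double bond, C2-O8 drops to a single bond, and C5-C9 turns into a double bond in the ring. The hydroxyl group stays on C9, and acetic acid is the second product.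

Now the barrier, as somebody would estimate it from this drawing. The forecaster expected an ion-pair-like transition state, with positive charge on C5 and acetate-like charge on the leaving group. The forecaster thought that a secondary C5 would help. It reasoned that the ring carbon next to C5 would withdraw charge through its ring oxygen and purine nitrogen. The hydroxyl group on C9 was thought to withdraw charge too, yet it should make H9 a little more acidic and favour the new enol double bond. The forecaster concluded that these effects would roughly cancel.

Then comes H9 itself. The forecaster reasoned that H9 should sit close to the centre between C9 and O8 at the transition state, because the carbonyl oxygen would be a fairly weak base until the carbon-oxygen bond had largely broken. The forecaster expected C9-H9 to be stretched slightly beyond O8-H9.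

Now to the calculation. Energies and coordinates come from the neural network potential OrbMol v2. The potential stands in for ωB97M-V/def2-TZVPD. Each electronic energy carries a correction from a small network trained on like steps at the potential's target DFT level. For all that comes next, gas-phase free energy (1 atm, 298 K, low modes treated after Grimme) is meant, counted from the minimum at the start of the path.

For the step as drawn, the computation returns a barrier of 49.0 kcal/mol. The blind forecast of 44.0 kcal/mol for the barrier ended up 5.0 kcal/mol too low. Next comes a reaction energy of 0.1 kcal/mol between the two end minima, where the products stay together as one complex. One initial conformer lies behind the barrier.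

Let us look at the bonds between the heavy atoms. The carbon-oxygen bond that breaks shows C5-O3 at 1.44 Å at the path's start and a C5-O3 distance of 2.00 Å in the transition state. Wiberg bond orders come from GFN2-xTB. In the ring, the computed structure has a C5-O3 bond order of 0.33 at the saddle beside a C5-C9 bond order of 1.33. Around C2 stand a C2-O8 bond order of 1.42 and an O3-C2 bond order of 1.46. Around H9, the same structure has a C9-H9 bond order of 0.46 and an O8-H9 bond order of 0.34.

That brings us to your second question, the place of H9. On the C9 side, the computed structures have C9-H9 at 1.09 Å at the reactant end and a C9-H9 distance of 1.29 Å at the saddle. The forecast of 1.32 Å for C9-H9 proved 0.03 Å too long. On the O8 side stand an O8-H9 distance of 0.98 Å at the path's end and an O8-H9 distance of 1.33 Å at the saddle. The guess of 1.30 Å for O8-H9 came out 0.03 Å too short. Thermal terms were taken from the potential without the correction.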